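`O=[C:9]=[C:4](Cl)Cl.CC(C)C[C:6]#[C:8]C(F)(F)F`

Two new bonds have to form, C4-C6 and C9-C8, in the step `O=[C:9]=[C:4](Cl)Cl.CC(C)C[C:6]#[C:8]C(F)(F)F>>CC(C)C[C:6]1=[C:8](C(F)(F)F)[C:9](=O)[C:4]1(Cl)Cl`. As drawn, from left to right, this step is a [2+2] cycloaddition of a ketene with an alkyne to a cyclobutenone. In the same step, C4-C9 drops to a single bond and C8-C6 goes from a triple to a double bond. The product carries a four-membered ring, and its ring atoms run C4, C9, C8, C6 in that order. Partner A is `O=[C:9]=[C:4](Cl)Cl`, which bears C4 and C9, and partner B is `CC(C)C[C:6]#[C:8]C(F)(F)F`, which bears C6 and C8. C4 carries two chlorine atoms, and C9 carries the oxygen atom, which stays on it as a carbonyl group in the product. On the alkyne, C8 bears the trifluoromethyl group, and C6 bears the isobutyl group through its methylene end.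

Both new bonds belong to one step, and that leaves several questions open. Do C4-C6 and C9-C8 grow at one pace, or does one of them run ahead? Which partner gives electrons to the other? What does it cost to bend each partner into shape, how high is the barrier, and where does the step end?

The charges are IAO charges and the bond orders are of Wiberg's kind, in the IAO basis, at B3LYP-D3(BJ)/def2-SVP. The forming bonds in the calculation span 2.94 Å for C4-C6 and 1.89 Å for C9-C8 at the transition state. For comparison, the path ends with a C4-C6 distance of 1.52 Å at the product end of the path and a C9-C8 distance of 1.49 Å. How far has each bond come? C4-C6 stands at 7% of its change in bond order at the transition state, while C9-C8 stands at 40% of its change in bond order. C9-C8 is further along than C4-C6 at the transition state. The two multiple bonds show a bond order of 1.50 for C4-C9 at the transition state and a bond order of 2.36 for C8-C6. The two forming bonds have made 23% of their change in bond order on average, and the transition state is early.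

Electrons come next. Partner B has given up 0.24 e of charge at the transition state, and partner A has taken up 0.24 e of charge at the transition state. On partner A the path runs from C9 with a charge of 0.42 e at the reactant end of the path to C9 with a charge of 0.32 e at the transition state. On partner B the path runs from C6 with a charge of 0.04 e at the reactant end of the path to C6 with a charge of 0.14 e at the transition state.

The energies of the step remain. The setting, unless another is named: electronic energy, M06-2X/def2-TZVP//B3LYP-D3(BJ)/def2-SVP, the gas phase, with a barrier measured from the separated molecules. Which partner pays for the change of shape? The electronic distortion energy of partner A at B3LYP-D3(BJ)/def2-SVP in the gas phase, 19.5 kcal/mol, is larger than that of partner B, 5.5 kcal/mol. Once the bent partners are brought into contact, the 19.5 kcal/mol of electronic energy to distort partner A, the 5.5 kcal/mol of electronic energy to distort partner B and the electronic interaction energy of -16.6 kcal/mol between them add up to the barrier of 8.4 kcal/mol in electronic energy above the separated molecules at B3LYP-D3(BJ)/def2-SVP in the gas phase. How high is the barrier in the setting of this text? The calculation arrives at a barrier that comes to 15.5 kcal/mol above the separated molecules, in electronic energy at M06-2X/def2-TZVP//B3LYP-D3(BJ)/def2-SVP in the gas phase. Where does the step end? The cyclobutenone lies at a -53.6 kcal/mol reaction energy between the separate, relaxed molecules of the two sides, in electronic energy at M06-2X/def2-TZVP//B3LYP-D3(BJ)/def2-SVP in the gas phase.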